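I start with what is drawn. The first molecule, `[CH2:4]=[NH+:6][CH2-:1]`, has a central nitrogen N6 that carries a positive formal charge and one hydrogen. On either side of N6 sits a methylene end: C4, drawn with a double bond to N6, and C1, drawn with a negative formal charge. The second molecule, `[NH2+]=[CH:3][NH-:7]`, has a carbon C3 with one hydrogen. C3 is bonded to N7, which bears a hydrogen and a negative formal charge, and to an unlabelled nitrogen with two hydrogens and a positive formal charge.

Now the product, `N[CH:3]1[NH:7][CH2:1][NH:6][CH2:4]1`. I trace the ring: C3, N7, C1, N6, C4, back to C3. The amino group hangs on C3. I commit to the two links that are new. C1-N7 forms. C3-C4 forms. C4-N6 drops to a single bond, and so does the bond between C3 and the unlabelled nitrogen. At the saddle point the reacting atoms form a ring of five atoms.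

I need a convention for the energies, and with it the level at which the geometries were found: barriers are counted from the separated molecules; unless something else is named they are given in electronic energy, in the gas phase, at B3LYP-D3(BJ)/def2-SVP.

What do I want to know? How high is the climb at the geometry's own level? What does each other level give? How does the number move between them?

I take the barriers as the calculation gives them: the barrier in electronic energy above the separated molecules in the gas phase, always with the saddle point and the minima on both sides as optimised at B3LYP-D3(BJ)/def2-SVP, comes to 5.0 kcal/mol at B3LYP-D3(BJ)/def2-SVP, 11.0 kcal/mol at B3LYP/def2-SVP and 5.8 kcal/mol at M06-2X/def2-TZVP.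

Next I take the shift against the geometry's own level. The calculation finds that, set against B3LYP-D3(BJ)/def2-SVP, M06-2X/def2-TZVP//B3LYP-D3(BJ)/def2-SVP moves the barrier, counted from the separated molecules, by 0.8 kcal/mol, which counts as about the same, both in electronic energy in the gas phase.

One item remains, the dispersion term. The calculation finds that, at B3LYP-D3(BJ)/def2-SVP, in electronic energy, the D3(BJ) dispersion term lowers the barrier, counted from the separated molecules, by 5.9 kcal/mol.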